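What sits on the reacting atoms? Take the drawing first, and you have it in front of you: `C1CC1[N+:7](=[CH2:2])[O-:4].N#CC[CH:6]=[CH2:1]>>N#CC[C@@H:6]1[CH2:2][N:7](C2CC2)[O:4][CH2:1]1`. As drawn, from left to right, this step is a 1,3-dipolar cycloaddition of a nitrone to an alkene.

Start with the left-hand molecule, `[CH2:2]=[N+:7]([O-:4])C1CC1`. You see N7 with a formal positive charge, a cyclopropyl group, a double bond to the methylene end C2 and a single bond to O4, and O4 holds the formal negative charge. Now the partner, `[CH2:1]=[CH:6]CC#N`. Its double bond joins C6 and C1. C1 is a methylene end with two hydrogens, while C6 carries one hydrogen and a cyanomethyl group, which places the cyano group one carbon away from C6.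

Which bonds change? C2-C6 forms, and O4-C1 forms. C2-N7 drops to a single bond, and C6-C1 drops to a single bond. At the saddle point the reacting atoms form a ring of five atoms, endo with the cyanomethyl group as the reference. You end with `N#CC[C@H]1CON(C2CC2)C1`, a neutral molecule with a five-membered ring.

No structure was relaxed in a solvent model: each such model acts on the gas-phase geometries as they are; each barrier stands above the separated molecules; one level serves throughout, B3LYP-D3(BJ)/def2-SVP, and the energies are electronic. For this step a barrier of 7.3 kcal/mol in the gas phase stands beside one of 10.8 kcal/mol in a conductor-like polarizable continuum model of acetonitrile: a change of +3.5 kcal/mol. Taking the 489 counted steps of the class together, a median shift of +3.0 kcal/mol is found, and a span of +1.6 kcal/mol to +4.4 kcal/mol for eight of ten; this step belongs to those counted and lies within that span. As for a further step of this class, to get the barrier in the conductor-like model of acetonitrile, add 3.0 kcal/mol to the one in the gas phase, plus or minus 1.4 kcal/mol, the farthest that the span runs from its median; the margin takes up the spread of the shift: how near a continuum model comes to a real solvent is another matter. With this step's own numbers the rule reads 7.3 kcal/mol plus 3.0 kcal/mol, or 10.3 kcal/mol; the barrier computed in the conductor-like model of acetonitrile is 10.8 kcal/mol, so that 0.5 kcal/mol lies between the two, inside the margin; without the 3.0 kcal/mol of the rule the gap is 3.5 kcal/mol.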